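The forecaster thought first of a hydroxyl group shifting from one carbon to its neighbour. The reaction is `CC=[C:7]=[C:9]([OH:3])[OH:2]>>[H]/[O+:2]=[C-:9]\[C:7](=C/C)[OH:3]`. In the reactant `CC=[C:7]=[C:9]([OH:3])[OH:2]` both hydroxyl groups sit on C9, and C9 is doubly bonded to C7. In the product `[H]/[O+:2]=[C-:9]\[C:7]([OH:3])=C/C` O3 sits on C7, and C9 keeps only O2 and C7 as neighbours among the labelled atoms. Between the two drawings O3-C7 forms and C9-O3 breaks, and the three atoms O3, C7 and C9 make up a ring of three at the saddle point.

What kind of product did the forecaster see? The forecaster pictured a carbene whose divalent carbon is fed by the lone pair of the remaining oxygen. The forecaster judged the reactant to be a fairly stable closed-shell cumulene. It reasoned that the product, even with that support, should lie high above the reactant.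

Where would the transition state then sit? The forecaster argued that a strongly uphill step should have a late transition state, one that would look like the product.

What would that mean for the two bonds? The forecaster expected the migrating oxygen to bridge the two carbons, and it expected the oxygen to be closer to C7 than to C9. The forming bond should be well developed and the breaking bond should be much stretched, in the forecaster's view.

How high would the barrier be? The forecaster reasoned that the barrier should exceed the energy of the carbene by the extra cost of the bridged arrangement. It thought that donation from the remaining hydroxyl group would keep that barrier down somewhat.

The RGD1 data set gives the saddle point and the energies: electronic energies at B3LYP-D3/TZVP in the gas phase, each side as the set optimised it. Ours, on the set's geometries, are the bond orders (Wiberg, IAO basis) and the IAO charges, at B3LYP-D3(BJ)/def2-SVP. The set assigned the saddle point to this reaction with a trained classifier, and it reports no path followed from it at a DFT level.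

What does the three-membered ring look like at the saddle point? The calculation gives lengths of 1.80 Å for O3-C7 and 1.69 Å for C9-O3 at the transition state. The bond orders there show O3-C7 with a bond order of 0.51 and C9-O3 with a bond order of 0.61.

How far has each bond come? O3-C7 has made 45% of its change in bond order, and C9-O3 has made 41% of its change in bond order. On the pair: O3-C7 and C9-O3 are about equally far along at the transition state.

What of the other two bonds at C9? The calculation gives C9-O2 with a bond order of 1.17 at the transition state and C9-C7 with a bond order of 1.39.

How high is the saddle point? The calculation gives a barrier of 74.8 kcal/mol above the reactant. For the step as a whole it gives a reaction energy of 25.3 kcal/mol. The way back has a 49.5 kcal/mol reverse barrier above the product.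

Now the verdicts, one item at a time. On the forming bond: the blind forecast of 1.70 Å for O3-C7 at the transition state is 0.10 Å shorter than the calculated value and counts as a hit. On the breaking bond: the forecast of 1.95 Å for C9-O3 is 0.26 Å longer than the calculated value. On the place of the transition state: the blind forecast that the transition state would be late does not hold: the transition state is central. On the height: the blind forecast of 52.0 kcal/mol for the barrier lies 22.8 kcal/mol under the calculated value.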